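`FC(F)(F)/[CH:6]=[CH:3]/[CH+][CH:1]=[CH2:4]>>FC(F)(F)[C@H:6]1[CH2:4][CH+:1]C=[CH:3]1`

`[CH+]([CH:1]=[CH2:4])/[CH:3]=[CH:6]/[Br:8]>>C1=[CH:3][C@H:6]([Br:8])[CH2:4][CH+:1]1`

The two reactions drawn here belong to one class: read from left to right, each is a 4 pi electrocyclic ring closure of a pentadienyl cation.

The trifluoromethyl member and the bromo member share one open chain of five carbon atoms: C4 as its methylene end, then C1, an unlabelled carbon that bears the drawn positive charge, C3 and C6. Each reactant is a cation with the double bonds C4-C1 and C3-C6 on either side of that cationic carbon. In both reactions the two chain ends join: C4-C6 forms, while C4-C1 and C3-C6 each drop to a single bond. No bond breaks as drawn. The one group that is changed stands on C6, an atom that gains a bond: a trifluoromethyl group in the trifluoromethyl member, a bromine atom in the bromo member. Each product is a five-membered ring cation of C6, C4, C1, the unlabelled carbon and C3, with the positive charge drawn on C1, a double bond from the unlabelled carbon to C3, and the changed group on the ring atom C6.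

Which barrier is the lower is said only for gaps over 1.0 kcal/mol; the level B3LYP-D3(BJ)/def2-SVP and the gas phase apply to every barrier here; a barrier means, for both members, the height above the reactant at its lowest located minimum; both kinds of energy rest on the geometries computed at B3LYP-D3(BJ)/def2-SVP, and the harmonic frequencies are computed there too; a zero-point-corrected energy holds the electronic energy and the zero-point energy of the harmonic vibrations.

The trifluoromethyl member's barrier stands at 12.4 kcal/mol and the bromo member's at 16.9 kcal/mol in electronic energy; the trifluoromethyl member's is the lower by 4.5 kcal/mol.

In the zero-point-corrected energy the calculation gives 11.8 kcal/mol for the trifluoromethyl member and 16.4 kcal/mol for the bromo member: the two lie 4.6 kcal/mol apart, and the trifluoromethyl member has the lower barrier.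

Between electronic energy and the zero-point-corrected energy the two barriers move by -0.6 kcal/mol (the trifluoromethyl member) and -0.5 kcal/mol (the bromo member); the bromo member's barrier less the trifluoromethyl member's makes a gap of +4.5 kcal/mol before the change and of +4.6 kcal/mol after, a move of 0.1 kcal/mol.

Over 44 counted pairs, made of 31 reactions of this class, a single barrier moves by a median of 0.6 kcal/mol, the gap of a pair by a median of 0.1 kcal/mol, signs left aside; eight of ten gaps stay within 0.3 kcal/mol; 39 of the pairs have a gap that is called in electronic energy: in the zero-point-corrected energy the order is kept in 39 of these, turned round in none and too close to call in none; the count takes in this pair too.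

For a further pair of this class, the gap in electronic energy stands for the gap in the zero-point-corrected energy, give or take 0.3 kcal/mol in eight cases of ten; a single barrier is another matter: its median move, 0.6 kcal/mol, is at least twice the gap's, 0.1 kcal/mol; these numbers are on the change of the kind of energy alone, not on how true the harmonic treatment is.

With 0.1 kcal/mol, the move of this pair's gap lies within the allowance of 0.3 kcal/mol; and the order stands: the lower barrier is the trifluoromethyl member's in electronic energy and in the zero-point-corrected energy.

How often such an estimate holds was counted on some computed cases of the class; for further cases it may hold less often.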